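`C[C:7]#[N+:3][O-:2].CO/[CH:1]=[CH:9]/[N+](=O)[O-]>>CO[C@H:1]1[C:7](C)=[N:3][O:2][C@@H:9]1[N+](=O)[O-]`

`C[C:7]#[N+:3][O-:2].CC/[CH:1]=[CH:9]/[N+](=O)[O-]>>CC[C@@H:1]1[C:7](C)=[N:3][O:2][C@H:9]1[N+](=O)[O-]`

As drawn, from left to right, either reaction is a 1,3-dipolar cycloaddition of a nitrile oxide to an alkene.

One change between the two drawings: the group on C1 is a methoxy group in the methoxy member and an ethyl group in the ethyl member. C1 is an alkene carbon and takes a new bond, so the changed group sits directly on a reacting atom. The atom attached to C1 is oxygen in the methoxy member and a methylene carbon in the ethyl member. All the rest is common to both. The nitrile oxide is the same molecule in each: a methyl group on C7, a triple bond C7-N3, then O2 on N3, with a formal plus on N3 and a formal minus on O2. The other partner is a nitroalkene: C1 double-bonded to C9, nitro group on C9. Two bonds form: C7-C1 and O2-C9. Nothing breaks outright as drawn. C1-C9 drops to a single bond, and C7-N3 is drawn double in the product. Products: a five-membered ring of C1, C7, N3, O2 and C9, an isoxazoline. In it C7 keeps its methyl group, C9 carries the nitro group and C1 carries the methoxy or ethyl group.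

Both media use one set of geometries, optimised in the gas phase; either member's barrier starts from the separated molecules; no lower barrier is named where the two lie within 1.0 kcal/mol; the numbers compared are electronic energies at B3LYP-D3(BJ)/def2-SVP. The methoxy member's barrier stands at 13.0 kcal/mol and the ethyl member's at 8.9 kcal/mol in the gas phase; between the two lies a gap of 4.1 kcal/mol, the ethyl member being the lower. For the methoxy member the barrier in a conductor-like polarizable continuum model of toluene is 14.4 kcal/mol, for the ethyl member it is 9.6 kcal/mol: the two lie 4.8 kcal/mol apart, and the ethyl member has the lower barrier. The change from the gas phase to the conductor-like model of toluene moves the methoxy member's barrier by +1.4 kcal/mol and the ethyl member's by +0.7 kcal/mol; the ethyl member's barrier less the methoxy member's makes a gap of -4.1 kcal/mol before the change and of -4.8 kcal/mol after, a move of 0.7 kcal/mol. Taking the counted pairs of the class together, 781 pairs of 884 reactions, the sizes of the moves have these medians: 0.9 kcal/mol for a barrier, 0.2 kcal/mol for a gap; for eight of ten gaps the move is 0.4 kcal/mol or less; counted over the 445 pairs whose gap is called in the gas phase: the same order in the conductor-like model of toluene in 420, the other order in none, too close to call in 25; the count takes in this pair too. Should a further pair of this class come up, carry the gap over from the gas phase to the conductor-like model of toluene unchanged and allow 0.4 kcal/mol, which covers eight cases of ten; against a gap's 0.2 kcal/mol, a barrier's own median move is 0.9 kcal/mol: twice as much or more; none of these numbers says how accurate the continuum model is. For this pair the gap's move is 0.7 kcal/mol: beyond the 0.4 kcal/mol that covers eight cases of ten; and the order stands: the lower barrier is the ethyl member's in the gas phase and in the conductor-like model of toluene.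

How often such an estimate holds was counted on some computed cases of the class; for further cases it may hold less often.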